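At which point of its path does the saddle point of the step `CCOC(=O)[C:8]1=[CH:3][C@@H:2](C)[O:9]1>>CCOC(=O)[C:8](/[CH:3]=[CH:2]/C)=[O:9]` lie, and where does that place the step among others of its class?

The ethyl ester group sits on C8, bound through its carbonyl carbon, and C8 also carries the ring oxygen O9 and a double bond to C3. C3 bears one hydrogen and stands between C8 and C2. C2 bears a methyl group and one hydrogen, is the stereocentre of the reactant and is bonded to O9. O9 bears no group of its own and bridges C8 and C2. Read atom by atom, `CCOC(=O)[C:8]1=[CH:3][C@@H:2](C)[O:9]1` is a four-membered ring of one oxygen and three carbons. This ring carries two substituents, the ester group and the methyl group, on the two carbons that flank O9.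

The product `CCOC(=O)[C:8](/[CH:3]=[CH:2]/C)=[O:9]` has no ring. Its C8 is a ketone carbon, doubly bonded to O9 and flanked by the ester group and by C3, and the two carbonyl groups stand side by side. Its C3 and C2 are joined by a double bond, drawn trans, with one hydrogen on each and the methyl group on C2. The stereocentre at C2 is gone in the product. The two structures are isomers, with the same atoms on both sides.

As drawn, from left to right, this step is a four-electron ring opening of a 2H-oxete.

Between the two drawn structures, O9-C2 breaks and the ring is lost. No new connection between atoms forms. Bonds that join the same atoms on both sides change as well, as drawn. O9-C8 rises to a double bond. C3-C2 rises to a double bond. C8-C3 drops to a single bond. The open chain of the product runs from O9 through C8 and C3 to C2, and the single bond C8-C3 separates the double bonds O9-C8 and C3-C2. The ester group stands on C8 and the methyl group on C2 at both ends of the step, and the hydrogens on C3 and C2 stay on their carbons.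

How far a bond has come means the share that it has made of its change in Wiberg bond order between the path's two ends; energies are electronic, at B3LYP-D3(BJ)/def2-SVP, in the gas phase, counted from the minimum at the reactant end of the path. 23.7 kcal/mol is the barrier, -26.4 kcal/mol the reaction energy. The saddle point in numbers: O9-C2 1.98 Å (bond order 0.52). There the breaking bond has come 46% of its way; in its class, 237 steps computed alike, the median is 49% and eight of ten lie between 45% and 58%: this step lies at the lower edge of that span, within a point of its end. These steps split at their median reaction energy, -27.4 kcal/mol: the more downhill half has its saddle points at a median of 48%, the other half at 51%: 3 points apart, the more downhill half the less far along, but step by step the tie is weak (a correlation of +0.34 between reaction energy and progress; under +0.50): in this class the two halves do not part clearly; this step is of the less downhill half. Its class beside two others computed alike, in the order of their median reaction energies; each gives that median and the median of how far the bonds have come at the saddle points: 92 steps of the kind a hydroboration of an alkyne by a free monomeric borane, boron and hydrogen adding to one side over four centres: -48.9 kcal/mol, 28%; this step's own class, 237 steps: -27.4 kcal/mol, 49%; 117 steps of the kind a four-centre beta-elimination of a 2-substituted ethylsilane: -7.2 kcal/mol, 54%. Eight of ten or more of the steps of this step's class keep within 9 points of its median; allow for as much on a next step of the class.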